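Bonds first: in `c1cc(ccc1/[C:8](=[NH+:2]/c1n[nH]c2c1c(=O)[nH]c(-c1cccc(OC)c1)c2)C)F.[cH:1]1[c:6]([nH:7]cc1)C.c1(OP(=O)([O-])Oc2ccccc2)ccccc1>>C[C@:8](c1ccc(F)cc1)([NH:2]c1n[nH]c2cc(-c3cc(ccc3)OC)[nH]c(c12)=O)[C@H:1]1C=C[NH+:7]=[C:6]1C.c1ccc(cc1)OP(Oc1ccccc1)([O-])=O` one new bond is drawn, C8-C1, and nothing is drawn as breaking. The step is an addition of an indole or pyrrole to an iminium ion, with a phosphate beside both. Other bonds are redrawn as well: N2-C8 becomes single, C1-C6 becomes single, and C6-N7 becomes a double bond. The formal plus charge sits on N2 in the substrate and on N7 in the product.

Now the groups on those atoms. C8 carries a methyl group, a fluorophenyl ring and N2, and N2 joins it to the fused ring system of the substrate. In the pyrrole, C1 is a ring carbon with one hydrogen, and its neighbour C6 carries the methyl group and is bonded to N7. In the product C1 keeps that hydrogen as a saturated ring carbon, and C8 has four single bonds. The diphenyl phosphate is drawn unchanged on both sides.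

How close are C8 and C1 in the transition state? The computed structure shows C8-C1 measuring 1.96 Å in the transition state. Beside that stands C8-C1 measuring 1.60 Å in the path's last minimum.

In what comes next, the bond orders are of Wiberg's kind, from GFN2-xTB. How much of the N2-C8 double bond is left at the saddle point, and how much of the new bond is there? The calculation yields a bond order of 0.48 for C8-C1 at the saddle point, next to a bond order of 1.25 for N2-C8. And what does the pyrrole ring look like in that structure? It has a bond order of 1.19 for C1-C6, with a bond order of 1.46 for C6-N7.

What remains is the energy, and one note comes with it: the scale is gas-phase free energy (Grimme's treatment of low modes, 298 K, 1 atm), from the minimum at the start of the path, save where noted; at the start of the path the molecules form a single complex. Coordinates and energies come from a neural network potential, OrbMol v2. How high is the climb? In the calculation the step faces an 18.5 kcal/mol barrier. Where does the step finish? The computed balance is a 14.4 kcal/mol reaction energy, from start to end of the path, where the products lie together as an ion pair. A single initial conformer stands behind the barrier. The potential was fitted to ωB97M-V/def2-TZVPD. A shift fitted to DFT on related steps raised the energy of the saddle point by four tenths of a kcal/mol.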